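Student: If I see only these two molecules and the bonds that change, what could I say about the barrier and the transition state, and what does the calculation then give?

Let me begin with what a forecaster thought on seeing the structures alone. The forecaster reasoned that the carbon bearing the formal negative charge, next to a positively charged oxygen, would behave like a carbene carbon pushing itself into a carbon-hydrogen bond of an alkane. It reasoned that the hydrogen would be handed to the nitrogen and not to that carbon, and that the reacting atoms would therefore close into a cyclic array. The forecaster judged that the alkane hydrogen should be hard to remove, since nothing next to it would help. It thought that a carbon would have to bond to a saturated carbon that has no leaving group. The forecaster argued that the charged starting molecule should lie high in energy and that the neutral, saturated product should lie well below it, which it thought would take something off the climb. Breaking the alkane bond in that cyclic arrangement was still expected to be costly, so the forecaster expected a demanding barrier. On geometry, the forecaster reasoned that two carbons should begin to bond at a long distance, so it expected a long but clearly forming contact between them. It expected the breaking bond to hydrogen to be stretched well beyond its usual length, with the hydrogen already partly attached to nitrogen. Weighing a strongly energy-releasing change against a difficult cleavage, the forecaster concluded that the transition state should be central.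

Now to the structures and the calculation. To fix the names, partner A is `[H]/[N:2]=[O+:7]/[CH-:5]O`, which bears N2, C5 and O7, and partner B is `C[CH3:6]`, which bears H6 and C6. Written with its labels, the whole change is `[H]/[N:2]=[O+:7]/[CH-:5]O.C[CH3:6]>>C[CH2:6][CH:5](O)[O:7][NH2:2]`. Reading it off the drawing, C5-C6 forms, N2-H6 forms, and C6-H6 breaks. The product is `CCC(O)ON`, a neutral chain in which the former ethane carbon is attached to the carbon that bears the hydroxyl group.

Start with the carbon-carbon contact. The optimised saddle point has C5-C6 measuring 2.35 Å at the transition state, and the path ends with C5-C6 measuring 1.52 Å at the product end of the path. On this distance, the blind forecast of 2.25 Å for C5-C6 at the transition state came out 0.10 Å too short, which counts as a hit.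

Next comes the hydrogen that changes hands. In ethane the path starts with C6-H6 measuring 1.10 Å at the reactant end of the path, and the saddle point shows C6-H6 measuring 1.35 Å at the transition state. The forecast of 1.35 Å for C6-H6 came out exactly right, which counts as a hit. On the other side of the same hydrogen the calculation finds N2-H6 measuring 1.35 Å. The motion that carries the system over the top is a single imaginary frequency of 1427i cm-1; of the stretching of the three forming and breaking bonds in the imaginary mode, C6-H6 makes up 51%, and of the stretching of the three forming and breaking bonds in the imaginary mode, N2-H6 makes up 48%.

How high is the climb? A convention is needed here: unless something else is named, an energy here is an electronic energy at ωB97M-V/def2-TZVP on geometries from B3LYP-D3(BJ)/def2-SVP in the gas phase, and a barrier is counted from the separated molecules. It helps to see what each molecule pays to reach its shape at the saddle point: the 13.4 kcal/mol of electronic energy to distort partner A, the 24.3 kcal/mol of electronic energy to distort partner B and the electronic interaction energy of -22.7 kcal/mol between them add up to the barrier of 15.0 kcal/mol in electronic energy above the separated molecules at B3LYP-D3(BJ)/def2-SVP in the gas phase. Between the two costs, the electronic distortion energy of partner B at B3LYP-D3(BJ)/def2-SVP in the gas phase, 24.3 kcal/mol, is larger than that of partner A, 13.4 kcal/mol. With the reference method, the step has a barrier of 17.5 kcal/mol in electronic energy above the separated molecules at ωB97M-V/def2-TZVP//B3LYP-D3(BJ)/def2-SVP in the gas phase. Set against that value, the blind forecast of 35.0 kcal/mol for the barrier in electronic energy above the separated molecules at ωB97M-V/def2-TZVP//B3LYP-D3(BJ)/def2-SVP in the gas phase came out 17.5 kcal/mol too high.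

What remains is where on the way from reactants to product the saddle point stands. One more convention: by bond order is meant the Wiberg bond order in the IAO basis, by charge the IAO charge, at B3LYP-D3(BJ)/def2-SVP. For the hydrogen transfer, C6-H6 has made 48% of its change in bond order at the transition state, and N2-H6 has made 46% of its change in bond order. For the new carbon-carbon bond, C5-C6 has made 29% of its change in bond order. Over all of them, on average the three forming and breaking bonds stand at 41% of their change in bond order. As for the position, the blind forecast that the transition state would be central holds: this is a central transition state.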